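`C/[CH:2]=[CH:7]\C.O=[C:5](O)[NH2:3]`

Four atoms make up the ring in which the bonds change at the saddle point: C2 and C7 of the alkene, C5 and N3 of its partner. The alkene is `C/[CH:2]=[CH:7]\C`, with a methyl group on each end of the double bond. The partner is `O=[C:5](O)[NH2:3]`, in which the carbonyl carbon C5 carries the amino nitrogen N3 and a hydroxyl group.

What has to happen to reach `C[CH:2]([CH:7](C)[C:5](=O)O)[NH2:3]`? C5-N3 breaks. The carbon end attaches to the alkene as C7-C5 forms, and the nitrogen end attaches to the neighbouring carbon as C2-N3 forms. C7-C2 drops to a single bond. The carboxyl group and the amino group end up on adjacent carbons of the former alkene, and all of this happens in the same step.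

At which level were the structures found, and how are the energies counted? The convention comes ahead of any number: what follows is electronic energy at B3LYP-D3(BJ)/def2-SVP in the gas phase wherever nothing else is named, with each barrier counted from the separated molecules.

The geometries are kept, and other levels are applied to them as single points. How high is the barrier, and by how much does the number differ from one level to another?

What does the dispersion term contribute at the geometry's own level? The calculation finds that at B3LYP-D3(BJ)/def2-SVP, in electronic energy, the D3(BJ) dispersion term lowers the barrier, counted from the separated molecules, by 6.6 kcal/mol.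

What does the next level do? Here, in electronic energy in the gas phase, the change from B3LYP-D3(BJ)/def2-SVP to M06-2X/def2-TZVP//B3LYP-D3(BJ)/def2-SVP raises the barrier, counted from the separated molecules, by 4.8 kcal/mol.

And the remaining one? For this level, in electronic energy in the gas phase, the change from B3LYP-D3(BJ)/def2-SVP to ωB97M-V/def2-TZVP//B3LYP-D3(BJ)/def2-SVP raises the barrier, counted from the separated molecules, by 3.6 kcal/mol.

With the shifts told, the barriers themselves can be set side by side for this one saddle point: on the geometries optimised at B3LYP-D3(BJ)/def2-SVP, the saddle point's and those of the minima on both sides, the barrier in electronic energy above the separated molecules in the gas phase comes to 54.4 kcal/mol at B3LYP-D3(BJ)/def2-SVP, 61.0 kcal/mol at B3LYP/def2-SVP, 59.2 kcal/mol at M06-2X/def2-TZVP and 58.0 kcal/mol at ωB97M-V/def2-TZVP.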